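How high is the barrier when this ring starts to move? We turn to the drawing on the board: `C(Oc1ccccc1C(=O)[N:8]([C@@H:6]1[CH2:5][CH2:1][CH2:3][C@@H:7]([CH2:2]1)[NH2:4])C)c1ccccc1`. We read the moving part straight off it, the ring C6-C5-C1-C3-C7-C2, and every other atom rides along on that loop. C6 carries N8, which also bears a methyl group and a carbonyl, and that carbonyl sits on a benzene ring with a benzyloxy group on the neighbouring ring carbon. C7 carries the amino group N4, and C2 links C6 to C7. The step is a cyclohexane ring moving out of its chair. N8 on C6 is equatorial and N4 on C7 is equatorial in the starting chair. The origin of both geometries and energies is OrbMol v2, a neural network potential.

The forecaster took the starting chair as the best arrangement of this ring, with the two nitrogen groups pointing away from each other and no axial crowding. With no built-in strain to release, the forecaster let the plain ring set the baseline. The barrier, in this thinking, came from forcing a stretch of ring atoms towards planarity through eclipsed bonds, and the little amino group added almost nothing. The amide added a little, the forecaster reasoned, as its methyl and carbonyl flanked the ring carbon and felt the eclipsing around C6, C5 and C2. In the twist-boat both groups could sit roughly pseudo-equatorial, and the forecaster saw no serious new clash there. Amino hydrogens drifting towards the carbonyl or the ether oxygen could offset a small penalty, while the folding benzyloxy arm seemed remote enough to cancel between start and end. The forecaster therefore committed to a barrier a little above the plain ring and an end energy about equal to it.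

Now we follow the ring itself. The two minima are a chair and a twist-boat. The potential was fitted to ωB97M-V in def2-TZVPD. The total pucker of the ring moves from 0.58 Å through 0.61 Å at the top of the barrier to 0.78 Å. Gas-phase electronic energy is meant, counted from the starting minimum. On this scale we find a 12.1 kcal/mol barrier. The path was followed from one initial conformer. The guess of 10.8 kcal/mol for the barrier ended up 1.3 kcal/mol too low. The step ends 6.6 kcal/mol above its start. From the twist-boat we also read a barrier of 5.5 kcal/mol for the way back. For end minus start the forecast stood at 5.6 kcal/mol, 1.0 kcal/mol too low. The opposite chair lies beyond this step and was left out.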